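How does this four-membered ring come apart, and what barrier does the step carry? Let us take it patiently, beginning with the drawing: `CC1(N)N[CH2:9][CH:4]1[OH:5]>>CC(N)(N[CH3:9])[CH:4]=[O:5]`. C4 bears one hydrogen and a hydroxyl group, O5 with H5 on it, and its neighbour C9 is a methylene group bonded to a ring nitrogen. The bonds that change in this step: a carbon-hydrogen bond forms, a carbon-carbon bond breaks, a hydrogen-oxygen bond breaks and a carbon-oxygen single bond becomes a double bond; the members of its class, steps that start from one molecule, drawn from two public data sets and recomputed here, share this pattern. Of a structure only the changing bonds, and which of them have an atom in common, decide on membership; 10 non-hydrogen atoms is the largest member's size. Now to the molecule itself. The reactant has a ring of four atoms, three carbons and one nitrogen. Going round it, C9 is bonded to C4 and to the nitrogen, which carries one hydrogen, and the remaining ring carbon links that nitrogen to C4 and bears a methyl group and an amino group. C9-H5 forms, and H5 is the hydrogen that O5 carried in the reactant. O5-H5 breaks. C9-C4 breaks, and this is a bond of the ring. C4-O5 rises to a double bond. The reacting atoms C9, C4, O5 and H5 make up a ring of four atoms at the saddle point. The product `[CH3:9]NC(C)(N)[CH:4]=[O:5]` is open-chain: C4 is now a formyl carbon, with its hydrogen and a double bond to O5, and C9 is a methyl group on nitrogen. The two barriers are taken from the minimum at the reactant end of the path; one level serves throughout, B3LYP-D3(BJ)/def2-SVP, for geometries and harmonic frequencies too; free energies are for an ideal gas at 1 atm, 298.15 K; in this class one molecule passes through the saddle point. The Gibbs free energy of activation is the electronic barrier plus the changes in zero-point energy and thermal enthalpy, plus the entropy term, which is minus the temperature times the change in entropy. For this step the calculation gives 76.3 kcal/mol in electronic energy and 71.4 kcal/mol in free energy: its correction is -4.9 kcal/mol. A lone molecule gives up neither its translation nor much of its rotation on the way up, so the entropy term stays small: -0.2 kcal/mol. Counted over 191 of the class's steps, the correction has a median of -5.2 kcal/mol; the middle four fifths reach from -6.4 kcal/mol to -3.9 kcal/mol; the step told here lies inside that range. The rule to carry over: electronic barrier less 5.2 kcal/mol gives the barrier in free energy, within 1.3 kcal/mol for at least four in five counted steps. Tried on this step: 76.3 kcal/mol with 5.2 kcal/mol taken off comes to 71.1 kcal/mol; the calculation gives 71.4 kcal/mol: 0.3 kcal/mol off, inside the margin.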